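Structures as drawn: in `COC(=O)C[C:8]#[N+:1][S-:6]`, C8 bears a methylene group that leads on to the ester group, and N1 links C8 to the terminal S6, with a formal plus on N1 and a formal minus on S6. In `C/[CH:7]=[CH:5]/SC`, C5 bears a methylthio group, C7 bears a methyl group, and C5 and C7 share the double bond. The whole step: `COC(=O)C[C:8]#[N+:1][S-:6].CS/[CH:5]=[CH:7]/C>>COC(=O)C[C:8]1=[N:1][S:6][C@@H:5](SC)[C@@H:7]1C`. The new bonds are C8-C7 and S6-C5, C8-N1 drops to a double bond, and C7-C5 drops to a single bond. The product `COC(=O)CC1=NS[C@@H](SC)[C@@H]1C` holds a five-membered ring.

The step drawn here, read from left to right, is a 1,3-dipolar cycloaddition of a nitrile sulfide to an alkene.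

The forecaster reasoned that this dipole was very reactive and rather unstable on its own. It reasoned that the trans methyl and methylthio groups would work against an easy approach. The forecaster expected some loss of conjugation between the lone pair on the methylthio sulfur and the double bond on the way to the transition state. The forecaster expected a strongly negative reaction energy because a weak dipole framework and a pi bond would be traded for two strong new single bonds and a carbon-nitrogen double bond.

Now, how high is the step? Convention for these notes: energies are given in electronic energy at ωB97M-V/def2-TZVP//B3LYP-D3(BJ)/def2-SVP in the gas phase, unless something else is named, and a barrier is counted from the separated molecules. The calculation gives a 6.9 kcal/mol barrier in electronic energy above the separated molecules at ωB97M-V/def2-TZVP//B3LYP-D3(BJ)/def2-SVP in the gas phase. The blind forecast of 14.0 kcal/mol for the barrier in electronic energy above the separated molecules at ωB97M-V/def2-TZVP//B3LYP-D3(BJ)/def2-SVP in the gas phase was 7.1 kcal/mol too high.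

Next, the kinds of energy. Zero-point energy is the vibrational energy that a molecule keeps even at absolute zero. With it included, the step stands at an 8.1 kcal/mol barrier in electronic energy with zero-point energy above the separated molecules at ωB97M-V/def2-TZVP//B3LYP-D3(BJ)/def2-SVP in the gas phase. Enthalpy gives a 7.6 kcal/mol barrier in enthalpy above the separated molecules at ωB97M-V/def2-TZVP//B3LYP-D3(BJ)/def2-SVP in the gas phase. Free energy brings a 21.7 kcal/mol barrier in free energy (harmonic, 1 atm) above the separated molecules at ωB97M-V/def2-TZVP//B3LYP-D3(BJ)/def2-SVP in the gas phase. With the low modes treated after Grimme, the figure is a 22.3 kcal/mol barrier in free energy (low modes after Grimme, 1 atm) above the separated molecules at ωB97M-V/def2-TZVP//B3LYP-D3(BJ)/def2-SVP in the gas phase. For the standard state, the harmonic treatment has a 19.8 kcal/mol barrier in free energy (harmonic, 1 M) above the separated molecules at ωB97M-V/def2-TZVP//B3LYP-D3(BJ)/def2-SVP in the gas phase, and the Grimme treatment has a 20.4 kcal/mol barrier in free energy (low modes after Grimme, 1 M) above the separated molecules at ωB97M-V/def2-TZVP//B3LYP-D3(BJ)/def2-SVP in the gas phase.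

Where does the count start? A second starting point gives a 16.7 kcal/mol barrier in electronic energy above the complex of the two partners at ωB97M-V/def2-TZVP//B3LYP-D3(BJ)/def2-SVP in the gas phase. In free energy, the same zero gives an 18.0 kcal/mol barrier in free energy (harmonic, 1 atm) above the complex of the two partners at ωB97M-V/def2-TZVP//B3LYP-D3(BJ)/def2-SVP in the gas phase. Counted from the complex of the two partners the barrier in electronic energy at B3LYP-D3(BJ)/def2-SVP in the gas phase is 13.6 kcal/mol higher than counted from the separated molecules. Keep basis-set superposition in mind: with a double-zeta basis, partners that sit close use each other's basis functions, so the complex and the saddle point both come out a few kcal/mol too low relative to the separated molecules.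

Last, where the step leads. The path shows a reaction energy in electronic energy between the minima at the two ends of the path at ωB97M-V/def2-TZVP//B3LYP-D3(BJ)/def2-SVP in the gas phase that comes to -43.8 kcal/mol. The same path has a reaction energy in electronic energy between the minima at the two ends of the path at B3LYP-D3(BJ)/def2-SVP in the gas phase that comes to -33.2 kcal/mol. The two sides show a reaction energy in electronic energy between the separate, relaxed molecules of the two sides at ωB97M-V/def2-TZVP//B3LYP-D3(BJ)/def2-SVP in the gas phase that comes to -55.8 kcal/mol. The blind forecast of -42.0 kcal/mol for the reaction energy in electronic energy between the separate, relaxed molecules of the two sides at ωB97M-V/def2-TZVP//B3LYP-D3(BJ)/def2-SVP in the gas phase was 13.8 kcal/mol too high.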